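Two paths leave from one pair of molecules, the diene `C/[CH:7]=[CH:3]/[CH:2]=[CH:9]/C` and the aldehyde `c1coc([CH:6]=[O:4])n1`. The labels name the atoms that matter. C7 and C9 are the two ends of the diene, each carrying a methyl group, and C3 and C2 are its inner carbons. C6 is the aldehyde carbon and O4 its oxygen. C6 also bears a five-membered ring with one oxygen and one nitrogen in it.

The exo path, drawn whole, is `C/[CH:7]=[CH:3]/[CH:2]=[CH:9]/C.c1coc([CH:6]=[O:4])n1>>C[C@H:7]1[CH:3]=[CH:2][C@@H:9](C)[O:4][C@@H:6]1c1ncco1`. Two bonds form, C7-C6 and C9-O4, and a ring of six atoms closes. Read round from C7, that ring runs through C3, C2, C9, O4 and C6 and back to C7. C6-O4 drops to a single bond, C7-C3 drops to a single bond, C2-C9 drops to a single bond, and C3-C2 rises to a double bond. In the product, C7 and C9 still carry their methyl groups, and C6 still bears its five-membered ring.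

The endo path makes and breaks the same bonds between the same atoms. The fork lies in the name of the path: endo gives `C[C@@H]1C=C[C@H](C)O[C@@H]1c1ncco1` and exo gives `C[C@@H]1C=C[C@H](C)[C@@H](c2ncco2)O1`. Both products join their atoms alike and differ in the configuration drawn at their ring carbons.

Three questions stay open. What do the two transition states look like? What barrier does each path have? And what in the geometry goes with the gap between those barriers?

Start with the geometry. At each transition state the reacting atoms form a ring of six atoms, and two distances have to be looked at on each path, those of the same two new bonds. The endo saddle point shows 2.08 Å for C7-C6 and 1.97 Å for C9-O4 at the endo transition state. The optimised exo structure has 2.15 Å for C7-C6 and 1.94 Å for C9-O4 at the exo transition state.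

How far have the new bonds come? Progress is told through bond orders, and the bond orders are of Wiberg's kind, in the IAO basis, at B3LYP-D3(BJ)/def2-SVP. C9-O4 and C7-C6 are about equally far along at the exo transition state. And with the two paths set side by side? The two paths are about the same in the mean share of their change in bond order that the two forming bonds have made and the synchronicity, all at the transition state. Where along its path does each saddle point stand? The transition state is central in both paths.

The heights come next, and they need a common footing: here the level is ωB97M-V/def2-TZVP//B3LYP-D3(BJ)/def2-SVP in the gas phase, energies are told in electronic energy and a barrier is measured from the separated molecules, save where something else is named. Going from the endo path to the exo path raises the barrier in electronic energy above the separated molecules at ωB97M-V/def2-TZVP//B3LYP-D3(BJ)/def2-SVP in the gas phase by 1.4 kcal/mol, from 18.9 kcal/mol to 20.3 kcal/mol. On these two barriers, the endo path is favoured over the exo path, of the paths computed. What do the same structures give at the level used to optimise them? The barrier in electronic energy above the separated molecules at B3LYP-D3(BJ)/def2-SVP in the gas phase on the endo path, 14.5 kcal/mol, and that on the exo path, 15.0 kcal/mol, are about the same.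

The far ends of the two paths deserve a look as well. How do the two products compare? The reaction energy in electronic energy between the separate, relaxed molecules of the two sides at ωB97M-V/def2-TZVP//B3LYP-D3(BJ)/def2-SVP in the gas phase on the endo path, -27.7 kcal/mol, and that on the exo path, -28.2 kcal/mol, are about the same.

Back to the saddle points, then. What stands apart between them at the new carbon-carbon bond? C7-C6 at the exo transition state, 2.15 Å, is longer than that bond at the endo transition state, 2.08 Å. Does this distance go along with the barrier here?

In this pair the lower barrier in electronic energy above the separated molecules at ωB97M-V/def2-TZVP//B3LYP-D3(BJ)/def2-SVP in the gas phase goes with the shorter C7-C6 distance at the transition state.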